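As drawn, the two reactions share the alkyne `C[C:7]#[C:3]C`, with one methyl group on each of C7 and C3, and they differ at one place. In the methyl member, `C[C:2](C)=[S+:1][O-:9]`, two methyl groups sit on C2; in the hydrogen member, `C=[S+][O-]`, two hydrogens sit there. The methyl member's reaction is `C[C:2](C)=[S+:1][O-:9].C[C:7]#[C:3]C>>C[C:2]1(C)[S:1][O:9][C:3](C)=[C:7]1C`, and the hydrogen member's is the same with hydrogens on C2. Two bonds form, C2-C7 and O9-C3, and they close a ring of five atoms: C2, S1, O9, C3 and C7. C2-S1 drops to a single bond, and the triple bond C7-C3 becomes a double bond. The varied groups therefore stand on an atom that gains a bond.

From the structures alone, one would expect the methyl groups to act in two ways. The forecaster reasoned that two alkyl donors on C2 would stabilise the reactant and damp the electrophilic character of that carbon. It reasoned too that the same two groups would press against the methyl group on C7 as the new bond formed. The two hydrogens were expected to cost essentially nothing. The forecaster concluded that the two effects would add up and that the hydrogen member would have the lower barrier by a clear margin.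

The level is ωB97M-V/def2-TZVP//B3LYP-D3(BJ)/def2-SVP in the gas phase and the energies are given in electronic energy, unless something else is named; a barrier is counted from the separated molecules. As to the order of the two members, the blind forecast that the hydrogen member would have the lower barrier holds: the barrier in electronic energy above the separated molecules at ωB97M-V/def2-TZVP//B3LYP-D3(BJ)/def2-SVP in the gas phase for the methyl member, 26.0 kcal/mol, is higher than that for the hydrogen member, 23.3 kcal/mol. The blind forecast of 4.0 kcal/mol for the gap by which the hydrogen member would lie below the other, both barriers taken in electronic energy above the separated molecules at ωB97M-V/def2-TZVP//B3LYP-D3(BJ)/def2-SVP in the gas phase, came out 1.3 kcal/mol too large, which counts as a hit. In the calculation, the barrier in electronic energy above the separated molecules at ωB97M-V/def2-TZVP//B3LYP-D3(BJ)/def2-SVP in the gas phase of the methyl member lies 2.7 kcal/mol above that of the hydrogen member.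

The two transition states come next. Charges are IAO charges and bond orders are Wiberg bond orders in the IAO basis, at B3LYP-D3(BJ)/def2-SVP. Begin with the bond at the carbon that carries the varied groups: C2-C7 at the transition state of the hydrogen member, 2.13 Å, is shorter than that bond at the transition state of the methyl member, 2.25 Å. At the oxygen end of the ring, O9-C3 at the transition state of the hydrogen member, 2.33 Å, is longer than that bond at the transition state of the methyl member, 2.16 Å. On the carbon that bears the varied groups, the charge on C2 at the transition state of the hydrogen member, -0.44 e, is more negative than that at the transition state of the methyl member, -0.10 e. On the alkyne side of the same bond, the charge on C7 at the transition state of the methyl member, -0.10 e, is more negative than that at the transition state of the hydrogen member, -0.07 e. The two members are about the same in the charge on O9 and the charge on C3, all at the transition state. As to the place on the path, the transition state is early in both members. At the end of the step, the reaction energy in electronic energy between the separate, relaxed molecules of the two sides at ωB97M-V/def2-TZVP//B3LYP-D3(BJ)/def2-SVP in the gas phase for the hydrogen member, -50.9 kcal/mol, is lower than that for the methyl member, -46.1 kcal/mol. For comparison, the barrier in electronic energy above the separated molecules at B3LYP-D3(BJ)/def2-SVP in the gas phase for the methyl member, 16.4 kcal/mol, is higher than that for the hydrogen member, 13.4 kcal/mol.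

Does the O9-C3 distance at the transition state go along with the barrier here?

In this pair the lower barrier in electronic energy above the separated molecules at ωB97M-V/def2-TZVP//B3LYP-D3(BJ)/def2-SVP in the gas phase goes with the longer O9-C3 distance at the transition state.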